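`[H]/N=C\[N:3]=[N:8]/[H].C[CH:4](N)[NH2:9]`

Six atoms make up the ring at the saddle point: C4, H4, N3, N8, H9 and N9, with N9 joined back to C4. Every link of that ring is on our list of bonds that change, so let us draw the molecules around it and see what each link has to do.

On the left of the board stands `[H]/N=C\[N:3]=[N:8]/[H]`, with N3 and N8 doubly bonded, and beside it `C[CH:4](N)[NH2:9]`, where C4 carries a methyl group, an amino group, the hydrogen H4 and N9, which bears H9. H4 passes from C4 to N3, and H9 passes from N9 to N8. So two bonds form, H4-N3 and H9-N8, and two break, C4-H4 and N9-H9. C4-N9 rises to a double bond. N3-N8 drops to a single bond. On the right we write `[H]/N=C(/C)N` and `[H]/N=C\NN`.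

The saddle point and the minima on both sides are optimised at B3LYP-D3(BJ)/def2-SVP. Every other level we use here is a single point on those structures. We leave two questions open on the board. How high does each of these levels place this saddle point, and what does each make of the energy between the two sides of the step?

Barriers are counted from the separated molecules; unless something else is named they are given in electronic energy, in the gas phase, at B3LYP-D3(BJ)/def2-SVP. For the saddle point as optimised, the calculation gives a 15.9 kcal/mol barrier in electronic energy above the separated molecules at B3LYP-D3(BJ)/def2-SVP in the gas phase. The next entry we write beneath it is a 28.8 kcal/mol barrier in electronic energy above the separated molecules at M06-2X/def2-TZVP//B3LYP-D3(BJ)/def2-SVP in the gas phase. Under that goes a 30.7 kcal/mol barrier in electronic energy above the separated molecules at ωB97M-V/def2-TZVP//B3LYP-D3(BJ)/def2-SVP in the gas phase.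

Now we turn from the saddle point to the products. In the calculation we find a reaction energy of -27.0 kcal/mol in electronic energy between the separate, relaxed molecules of the two sides at B3LYP-D3(BJ)/def2-SVP in the gas phase. Our second line here is a reaction energy of -26.3 kcal/mol in electronic energy between the separate, relaxed molecules of the two sides at M06-2X/def2-TZVP//B3LYP-D3(BJ)/def2-SVP in the gas phase. The third line is a reaction energy of -24.9 kcal/mol in electronic energy between the separate, relaxed molecules of the two sides at ωB97M-V/def2-TZVP//B3LYP-D3(BJ)/def2-SVP in the gas phase.

Back to the barriers, how far apart do the entries stand? We take the levels in the order we wrote them. Set against B3LYP-D3(BJ)/def2-SVP, M06-2X/def2-TZVP//B3LYP-D3(BJ)/def2-SVP raises the barrier, counted from the separated molecules, by 12.9 kcal/mol, both in electronic energy in the gas phase. For the remaining level, set against B3LYP-D3(BJ)/def2-SVP, ωB97M-V/def2-TZVP//B3LYP-D3(BJ)/def2-SVP raises the barrier, counted from the separated molecules, by 14.8 kcal/mol, both in electronic energy in the gas phase.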